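`CC(C)[C@:8]1(C)[O:6][O:4][O:1][CH2:7]1`

C8 carries a methyl group and an isopropyl group, and its ring neighbours are O6 and the methylene carbon C7. The step as drawn: `CC(C)[C@:8]1(C)[O:6][O:4][O:1][CH2:7]1>>[O:1]=[CH2:7].CC(C)/[C:8](C)=[O+:6]/[O-:4]`. As drawn, from left to right, this step is a cycloreversion of a primary ozonide to a carbonyl oxide and a carbonyl compound. The reactant is a five-membered ring of C8, O6, O4, O1 and C7, with its three oxygens in an unbroken chain, and C8 is a stereocentre as drawn. Two ring bonds break: C8-C7 and O4-O1. The ring falls into two molecules. One is formaldehyde, where O1-C7 rises to a double bond. In the other, C8-O6 rises to a double bond, O6 bears a positive formal charge, O4 bears a negative one, and O4 is drawn cis to the methyl group on C8.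

Electronic energies in the gas phase, barriers from the reactant at its lowest located minimum; both levels on geometries from B3LYP-D3(BJ)/def2-SVP. At B3LYP-D3(BJ)/def2-SVP this step's barrier is 15.1 kcal/mol, at B3LYP-D3(BJ)/def2-TZVP 15.4 kcal/mol: a move by +0.3 kcal/mol. The class's own record, 31 steps computed alike: a median move of +0.5 kcal/mol, eight of ten from -0.2 kcal/mol to +1.3 kcal/mol: this step lies inside that span. The class's median move is small, +0.5 kcal/mol, so it is the allowance that counts; for a next step of this class computed alike, add the class's median to its barrier at B3LYP-D3(BJ)/def2-SVP and allow 0.8 kcal/mol either way for the barrier at B3LYP-D3(BJ)/def2-TZVP: of the steps counted, eight of ten or more bear that out. For this step the sum of 15.1 kcal/mol and the median is 15.6 kcal/mol; the barrier at B3LYP-D3(BJ)/def2-TZVP is 15.4 kcal/mol, 0.2 kcal/mol away, within the allowance; without the median the distance is 0.3 kcal/mol. This step is one of the 31 steps counted.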